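On seeing the two structures, the forecaster thought of an ene-type group transfer in which a ring bond of the three-membered ring plays the part that a double bond plays in the ordinary case. Let me put the molecules in front of you: partner A is `[CH3:4][C:6]1(C(=O)O)C=[CH:8]1`, which bears C4, C6, C8 and H4, and partner B is `[CH2:5]=[NH:7]`, which bears C5 and N7. Read the drawn structures and you can list what has to happen. C5-C8 forms and N7-H4 forms. C6-C8 breaks, which opens the three-membered ring, and C4-H4 breaks, which takes a hydrogen off the methyl group. The product is `C=C(/C=C\CN)C(=O)O`, an open chain with an amine end.

How did the reasoning go on from there? The forecaster reasoned that opening the small ring and gaining a conjugated diene acid should make the step strongly favourable, and that this should pull the saddle point toward the reactant side. Against that, it reasoned that a methyl group should be a poor giver of hydrogen, so that the hydrogen would have to travel some way before the ring bond could let go. The forecaster therefore expected C4-H4 to be clearly stretched at the saddle point, while the new carbon-carbon contact C5-C8 was expected to be still long. Weighing these two pulls, the forecaster judged that the transition state would be central. For the height, the forecaster argued that the imine should be a reasonable partner and that ring opening should help, but that taking hydrogen from a methyl group would keep the climb from being small.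

Now to the optimised saddle point, where the reacting atoms form a ring of six atoms. Start with the new carbon-carbon bond. The geometry has C5-C8 measuring 2.26 Å at the transition state, against C5-C8 measuring 1.51 Å at the product end of the path. For this distance, the blind forecast of 2.15 Å for C5-C8 at the transition state came out 0.11 Å too short, which counts as a hit. What about the hydrogen leaving the methyl carbon? You find C4-H4 measuring 1.26 Å, starting from C4-H4 measuring 1.10 Å at the reactant end of the path. The blind forecast of 1.38 Å for C4-H4 at the transition state came out 0.12 Å too long, which counts as a hit.

How far have the bonds come in terms of bond order? A word on definitions: bond orders are Wiberg bond orders in the IAO basis and charges are IAO charges, at B3LYP-D3(BJ)/def2-SVP. With that settled, the four forming and breaking bonds have made 42% of their change in bond order on average at the transition state, and the same analysis returns a synchronicity of 0.89 at the transition state. Where on the path does the saddle point lie, then? The blind forecast that the transition state would be central holds: the saddle point is central.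

That leaves the height of the climb, and you need a convention for it: unless something else is named, an energy here is an electronic energy at ωB97M-V/def2-TZVP on geometries from B3LYP-D3(BJ)/def2-SVP in the gas phase, and a barrier is counted from the complex of the two partners. The calculation gives a barrier in electronic energy above the complex of the two partners at ωB97M-V/def2-TZVP//B3LYP-D3(BJ)/def2-SVP in the gas phase that comes to 54.3 kcal/mol. On the height, the blind forecast of 33.0 kcal/mol for the barrier in electronic energy above the complex of the two partners at ωB97M-V/def2-TZVP//B3LYP-D3(BJ)/def2-SVP in the gas phase came out 21.3 kcal/mol too low.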